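The bonds to be made and broken in `COC[N+:6](=[CH2:9])[CH-:8][C:7]1=[C:10]([CH3:1])CCC1>>COC[N:6]([CH3:9])/[CH:8]=[C:7]1/CCC[C:10]1=[CH2:1]` are H1-C9, which forms, and H1-C1, which breaks. The step drawn here, read from left to right, is a [1,6] shift of hydrogen from a methyl group, cis to the dipole on the far carbon of the vinyl group, to the methylene end of a vinyl azomethine ylide, giving an N-methyl-1-aminodiene. The reactant `[CH2:9]=[N+:6]([CH-:8][C:7]1=[C:10]([CH3:1])CCC1)COC` is an azomethine ylide: N6 carries the formal positive charge and C8 the formal negative charge. N6 has three substituents: the methoxymethyl group, the methylene carbon C9, to which it is double-bonded, and C8, which bears one hydrogen. C8 is attached to C7, a carbon of a cyclopentene ring, five-membered as drawn, whose ring double bond is C10-C7. C10, the second alkene carbon of that ring, bears the methyl carbon C1, from which H1 departs. The product `[CH2:1]=[C:10]1CCC/[C:7]1=[CH:8]/[N:6]([CH3:9])COC` is neutral, and C9 is now a methyl group on the amine nitrogen N6, with N6-C9 dropping to a single bond. C7-C8 rises to a double bond, exocyclic to the ring. C10-C7 drops to a single bond, and C1-C10 rises to a double bond, which makes C1 an exocyclic methylene carbon on C10. On geometries from B3LYP-D3(BJ)/def2-SVP throughout: electronic energies in the gas phase, with barriers from the reactant at its lowest located minimum. +2.2 kcal/mol: by so much this step's barrier moves from B3LYP-D3(BJ)/def2-SVP, 4.9 kcal/mol, to ωB97M-V/def2-TZVP, 7.1 kcal/mol. In its class, 127 steps computed alike, the same change comes to +2.3 kcal/mol in the median and to between +1.2 kcal/mol and +3.3 kcal/mol in eight of ten: this step lies inside that span. An estimate for a next step of the class computed alike: its barrier at B3LYP-D3(BJ)/def2-SVP and the class's median on top, 1.1 kcal/mol either way, for the barrier at ωB97M-V/def2-TZVP; eight of ten or more of the counted steps bear that out. Left as they are, this step's two barriers are 2.2 kcal/mol apart; the median puts the sum at 7.2 kcal/mol, a distance of 0.1 kcal/mol: within the allowance. The 127 steps counted include this step.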